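Student: If a paper quotes one barrier for this cycloaddition, how far does that number depend on the level at which it is evaluated?

Tutor: Let us start with the bonds, and come to the energies afterwards. The diene `C[C:7]([CH:4]=[CH2:2])=[CH2:5]` meets the acrylamide `CNC(=O)[CH:9]=[CH2:8]`, and the product is `CNC(=O)[C@@H:9]1[CH2:5][C:7](C)=[CH:4][CH2:2][CH2:8]1`. Two new bonds are needed: C2-C8 forms and C5-C9 forms. Inside the diene, C2-C4 drops to a single bond, C7-C5 drops to a single bond, and C4-C7 rises to a double bond. In the acrylamide, C8-C9 drops to a single bond. The methyl group stands on C7 and the amide group on C9, and C9 is joined through C5 to C7 in the product, whose ring is a cyclohexene as drawn.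

At the saddle point the reacting atoms form a ring of six atoms, with the diene s-cis, and the approach located is the exo one. The saddle point and the minima on both sides were optimised at B3LYP-D3(BJ)/def2-SVP in the gas phase; every other level is a single point on those geometries.

How high is the barrier, and what does each of the other levels make of it? A word on conventions comes before any energy: what follows is electronic energy at B3LYP-D3(BJ)/def2-SVP in the gas phase wherever nothing else is named, with each barrier counted from the separated molecules. For the geometry's own level the result is a barrier in electronic energy above the separated molecules at B3LYP-D3(BJ)/def2-SVP in the gas phase that comes to 11.9 kcal/mol. The step as a whole comes with a -46.8 kcal/mol reaction energy in electronic energy between the separate, relaxed molecules of the two sides at B3LYP-D3(BJ)/def2-SVP in the gas phase.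

Now take the other levels one name at a time. The closest relative by name has a barrier in electronic energy above the separated molecules at B3LYP/6-31G(d)//B3LYP-D3(BJ)/def2-SVP in the gas phase that comes to 20.4 kcal/mol. As for the shift, going from B3LYP-D3(BJ)/def2-SVP to B3LYP/6-31G(d)//B3LYP-D3(BJ)/def2-SVP, in electronic energy in the gas phase, raises the barrier, counted from the separated molecules, by 8.4 kcal/mol. Its energy for the whole step is a -40.0 kcal/mol reaction energy in electronic energy between the separate, relaxed molecules of the two sides at B3LYP/6-31G(d)//B3LYP-D3(BJ)/def2-SVP in the gas phase.

With the same basis set name and another functional name, the single points yield a barrier in electronic energy above the separated molecules at M06-2X/6-31G(d)//B3LYP-D3(BJ)/def2-SVP in the gas phase that comes to 14.3 kcal/mol. Here going from B3LYP-D3(BJ)/def2-SVP to M06-2X/6-31G(d)//B3LYP-D3(BJ)/def2-SVP, in electronic energy in the gas phase, raises the barrier, counted from the separated molecules, by 2.3 kcal/mol. Alongside it stands a -51.9 kcal/mol reaction energy in electronic energy between the separate, relaxed molecules of the two sides at M06-2X/6-31G(d)//B3LYP-D3(BJ)/def2-SVP in the gas phase.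

Next come the two levels whose names begin with omega. One of them returns a barrier in electronic energy above the separated molecules at ωB97X-D/def2-SVP//B3LYP-D3(BJ)/def2-SVP in the gas phase that comes to 15.8 kcal/mol. Against the geometry's own level, going from B3LYP-D3(BJ)/def2-SVP to ωB97X-D/def2-SVP//B3LYP-D3(BJ)/def2-SVP, in electronic energy in the gas phase, raises the barrier, counted from the separated molecules, by 3.9 kcal/mol. For reactants and product it has a -54.5 kcal/mol reaction energy in electronic energy between the separate, relaxed molecules of the two sides at ωB97X-D/def2-SVP//B3LYP-D3(BJ)/def2-SVP in the gas phase.

What remains is the level with the triple-zeta basis set name. For it the calculation finds a barrier in electronic energy above the separated molecules at ωB97M-V/def2-TZVP//B3LYP-D3(BJ)/def2-SVP in the gas phase that comes to 18.7 kcal/mol. Product and reactants are separated by a -47.1 kcal/mol reaction energy in electronic energy between the separate, relaxed molecules of the two sides at ωB97M-V/def2-TZVP//B3LYP-D3(BJ)/def2-SVP in the gas phase. And for the shift, going from B3LYP-D3(BJ)/def2-SVP to ωB97M-V/def2-TZVP//B3LYP-D3(BJ)/def2-SVP, in electronic energy in the gas phase, raises the barrier, counted from the separated molecules, by 6.8 kcal/mol.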